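Here is the step we have on the board today: `C[C:8]#[N+:2][CH2-:4].C[C:9]#[C:3]CC#N>>C[C:8]1=[N:2][CH2:4][C:3](CC#N)=[C:9]1C`.

The forecaster thought straight away of how reactive this dipole should be, with a small gap between its occupied pi orbital and the empty orbital of an alkyne. As drawn, from left to right, this step is a 1,3-dipolar cycloaddition of a nitrile ylide to an alkyne. Partner A is `[CH2-:4][N+:2]#[C:8]C`, which bears N2, C4 and C8, and partner B is `C[C:9]#[C:3]CC#N`, which bears C3 and C9.

Let us read the drawing slowly. C4 is the methylene end of partner A and carries the negative formal charge, N2 carries the positive one, and C8 bears a methyl group. In partner B the triple bond joins C9, with its methyl group, to C3, with its cyanomethyl group. The bonds that must form are C4-C3 and C8-C9. The product as drawn is a five-membered ring with one nitrogen in it.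

Now we follow the forecaster's line. The forecaster reasoned that the small gap should pull the barrier down. The forecaster judged that a methylene should insulate the cyano group from the triple bond, and that this alkyne should be a poorer partner than an electron-poor one. That should push the estimate up a little, the forecaster argued. The forecaster concluded with one figure for the barrier above the separated molecules.

For the geometry, the forecaster reasoned that C4 should be the nucleophilic end of the dipole, and that C3 should be the more electrophilic alkyne carbon, drained inductively by its neighbouring group, but both premises are probably mistaken: those roles more likely belong to the ylide's nitrile carbon, C8, and to the far alkyne carbon, C9. The forecaster expected C4-C3 to be the shorter contact at the transition state, and it expected C8-C9 to be noticeably longer. The forecaster argued that a strongly exothermic ring closure should have an early transition state.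

So we turn to the calculation, and to the saddle point itself, which carries a single imaginary frequency of 306i cm-1. The optimised structure has C8-C9 measuring 2.46 Å at the transition state. The forecast of 2.55 Å for C8-C9 is 0.09 Å longer than the calculated value and counts as a hit. Across the dipole we write down C4-C3 measuring 2.53 Å. The forecast of 2.25 Å for C4-C3 is 0.28 Å shorter than the calculated value. The guess that C4-C3 would be the shorter contact does not hold: it is slightly the longer of the two. For scale, the right side of the board gets C8-C9 measuring 1.49 Å at the product end of the path and C4-C3 measuring 1.50 Å.

How far have the bonds come? We need a convention for that: the bond orders are of Wiberg's kind, in the IAO basis and the charges are IAO charges, at B3LYP-D3(BJ)/def2-SVP. The saddle point shows C8-C9 with a bond order of 0.19 at the transition state and C4-C3 with a bond order of 0.19. The bonds already present in the partners carry C9-C3 with a bond order of 2.59 and C4-N2 with a bond order of 1.46. On the progress scale, the two forming bonds have made 18% of their change in bond order on average. The blind forecast that the transition state would be early holds: this is an early transition state. As for charge between the molecules, partner A has given up 0.12 e of charge at the transition state and partner B has taken up 0.12 e of charge at the transition state.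

Now the energies, and we fix their setting once: the setting, unless another is named: electronic energy, ωB97M-V/def2-TZVP//B3LYP-D3(BJ)/def2-SVP, the gas phase, with a barrier measured from the separated molecules. The whole step comes to a reaction energy that comes to -97.1 kcal/mol between the separate, relaxed molecules of the two sides, in electronic energy at ωB97M-V/def2-TZVP//B3LYP-D3(BJ)/def2-SVP in the gas phase. We can also take the climb apart at the saddle point: the 9.3 kcal/mol of electronic energy to distort partner A, the 8.1 kcal/mol of electronic energy to distort partner B and the electronic interaction energy of -11.3 kcal/mol between them add up to the barrier of 6.1 kcal/mol in electronic energy above the separated molecules at B3LYP-D3(BJ)/def2-SVP in the gas phase. That leaves the barrier itself. Level after level on the same structures (the saddle point and the minima on both sides, from B3LYP-D3(BJ)/def2-SVP), the barrier in electronic energy above the separated molecules in the gas phase reads 6.1 kcal/mol at B3LYP-D3(BJ)/def2-SVP, 9.2 kcal/mol at M06-2X/def2-TZVP, 6.5 kcal/mol at PBE0-D3(BJ)/def2-TZVP, 8.2 kcal/mol at ωB97X-D/def2-SVP and 8.7 kcal/mol at ωB97M-V/def2-TZVP. The blind forecast of 9.0 kcal/mol for the barrier in electronic energy above the separated molecules at ωB97M-V/def2-TZVP//B3LYP-D3(BJ)/def2-SVP in the gas phase lies 0.3 kcal/mol over the calculated value and counts as a hit.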